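Start with me at the reactant end of the path, where the two partners stand as drawn, and read the whole step off the board: `CO[B:9](OC)[CH2:8][C:3]#[C:2]CC#N.FC(F)[CH:6]=[O:7]>>CO[B:9](OC)[O:7][C@@H:6](C(F)F)[C:2](CC#N)=[C:3]=[CH2:8]`. You have two molecules in front of you. The first is `CO[B:9](OC)[CH2:8][C:3]#[C:2]CC#N`: boron B9 carries two methoxy groups and the methylene carbon C8, C8 is bonded to C3, and C3 is joined by a triple bond to C2, which carries a cyanomethyl chain. The second is `FC(F)[CH:6]=[O:7]`: carbon C6 carries a difluoromethyl group and a double bond to oxygen O7.

The step drawn here, read from left to right, is a propargylboration of an aldehyde, in which the far end of the triple bond takes the carbonyl carbon over a ring of six.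

Now compare the two sides, with `[CH2:8]=[C:3]=[C:2](CC#N)[C@@H:6]([O:7][B:9](OC)OC)C(F)F` on the right. Read the labels across: C2-C6 forms, B9-O7 forms and C8-B9 breaks. In the product B9 sits on O7 and C2 carries C6. O7-C6 drops to a single bond, C2-C3 drops from a triple to a double bond and C3-C8 rises to a double bond. Walk round the atoms that take part, B9, O7, C6, C2, C3, C8 and back to B9, and you have counted a ring of six. Keep those three forming and breaking bonds in view: the rest of this talk runs along them.

You need the terms of the talk in hand. Here the level is B3LYP-D3(BJ)/def2-SVP in the gas phase, energies are told in electronic energy and a barrier is measured from the complex of the two partners, save where something else is named. Bond orders are Wiberg bond orders in the IAO basis.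

Put your eye on C2 and C6, on B9 and O7, and on C8-B9: 2% of the way along the stretch of the path in which the bonds change, the electronic energy at B3LYP-D3(BJ)/def2-SVP in the gas phase lies 4.4 kcal/mol above the complex of the two partners; C2-C6 measures 2.80 Å (bond order 0.03), B9-O7 measures 2.22 Å (0.15), C8-B9 measures 1.63 Å (0.88).

Where does the transition state lie? The transition state is reached at 45% of the stretch of the path in which the bonds change. And how much of the bond change has been made by then? The three forming and breaking bonds have made 34% of their change in bond order at the transition state, on average: by that measure (under 40% early, over 60% late) it is early; where it lies on the way, in per cent of the stretch, is another measure. How high does the path stand there? The climb comes out as a barrier of 11.2 kcal/mol at B3LYP-D3(BJ)/def2-SVP in the gas phase, in electronic energy, above the complex of the two partners. Set beside it, the calculation has a barrier of 14.1 kcal/mol at ωB97M-V/def2-TZVP//B3LYP-D3(BJ)/def2-SVP in the gas phase, in electronic energy, above the complex of the two partners.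

Which bond has come furthest at that saddle point? At the transition state, B9-O7 is further along than C2-C6. At the transition state, B9-O7 is further along than C8-B9.

Do B9-O7 and C8-B9 change together, or one after the other? Along the path C8-B9 lags behind B9-O7. Place the two on the stretch for yourself: B9-O7 is half changed at 41% of the stretch of the path in which the bonds change, while C8-B9 is half changed at 63% of that stretch. The path has a single stage.

Now return to C2-C6, B9-O7 and C8-B9: 98% of the way along the stretch of the path in which the bonds change, the electronic energy at B3LYP-D3(BJ)/def2-SVP in the gas phase lies 23.6 kcal/mol below the complex of the two partners; C2-C6 measures 1.57 Å (bond order 0.91), B9-O7 measures 1.39 Å (1.05), C8-B9 measures 2.39 Å (0.09). From the point at 98% of that stretch the energy has 18.0 kcal/mol yet to fall to the minimum at the product end of the path. The calculation gives a reaction energy of -41.6 kcal/mol at B3LYP-D3(BJ)/def2-SVP in the gas phase, in electronic energy, between the minima at the two ends of the path.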